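Could you walk me through what happens in this step?

Here is the question to keep in view: how far has the one breaking bond gone when the system stands at the top of its path? Begin with the drawing, `CO[C:1]1=[N:5][C@H:2](c2ccco2)[CH2:8]1>>CO[C:1](/[N:5]=[CH:2]/c1ccco1)=[CH2:8]`.

As drawn, from left to right, this step is a four-electron ring opening of a 1-azetine.

The reactant is a four-membered ring. Reading around it, C1 carries the methoxy group and is double-bonded to N5, C2 carries the furan ring and one hydrogen, and the methylene carbon C8 links C2 back to C1. On the right, the ring is gone. C1 still holds the methoxy group, C8 is now a terminal methylene on C1, and N5 connects C1 to C2, which still bears the furan ring.

What must change? C8-C2 breaks. C8-C1 rises to a double bond, N5-C2 rises to a double bond, and C1-N5 drops to a single bond. That leaves several things open. How does the breaking bond stand at the saddle point? How far have the other three bonds moved by then? Which end of the breaking bond collects charge? How high is the climb, and where does the step end?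

For what comes next, the bond orders are of Wiberg's kind, in the IAO basis and the charges are IAO charges, at B3LYP-D3(BJ)/def2-SVP. Take the breaking bond itself. The path opens with a C8-C2 distance of 1.57 Å at the reactant end of the path and reaches a C8-C2 distance of 2.15 Å at the transition state. In terms of progress, C8-C2 has made 49% of its change in bond order. The saddle point itself has C8-C2 with a bond order of 0.53.

And the three neighbouring bonds? This structure has C8-C1 with a bond order of 1.24, N5-C2 with a bond order of 1.23 and C1-N5 with a bond order of 1.50. Placed along the path, the saddle point is central, and the path has a single stage.

Now the charge on the two ends of the breaking bond. The calculation places -0.29 e on C8 at the reactant end of the path and -0.39 e on C8 at the transition state. The other end of the bond holds 0.01 e on C2 at the reactant end of the path and 0.03 e on C2 at the transition state.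

That leaves the energy. Energies are given in electronic energy at M06-2X/def2-TZVP//B3LYP-D3(BJ)/def2-SVP in the gas phase, unless something else is named, and a barrier is counted from the reactant at its lowest located minimum. The climb to this saddle point comes out as a 32.6 kcal/mol barrier in electronic energy above the reactant at its lowest located minimum at M06-2X/def2-TZVP//B3LYP-D3(BJ)/def2-SVP in the gas phase. The step ends with a reaction energy of -1.3 kcal/mol in electronic energy between the separate, relaxed molecules of the two sides at M06-2X/def2-TZVP//B3LYP-D3(BJ)/def2-SVP in the gas phase.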